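In the reaction `O=[C:2]=[C:4](F)F.CO[C:6]#[CH:5]>>CO[C:6]1=[CH:5][C:4](F)(F)[C:2]1=O`, two fluorine atoms sit on C4, and C2 next to it carries the doubly bonded oxygen; on the other molecule a methoxy group sits on C6, and C5 carries one hydrogen. Partner A is `O=[C:2]=[C:4](F)F`, which bears C2 and C4, and partner B is `[CH:5]#[C:6]OC`, which bears C5 and C6. As drawn, from left to right, this step is a [2+2] cycloaddition of a ketene with an alkyne to a cyclobutenone. Two bonds have to form, C4-C5 and C2-C6. In the same step C4-C2 drops to a single bond, and C6-C5 drops to a double bond. The drawn product holds a four-membered ring. Do both new bonds grow at one pace, or does C2 find C6 sooner than C4 finds C5? How long is each at the saddle point? Charges are IAO charges and bond orders are Wiberg bond orders in the IAO basis, at B3LYP-D3(BJ)/def2-SVP. The optimised saddle point, with a single imaginary frequency of 325i cm-1, has 2.71 Å for C4-C5 and 1.97 Å for C2-C6 at the transition state. In bond order, C2-C6 has covered 32% of the way to its product bond order, whereas C4-C5 has covered 8% of the way to its product bond order. What moves in the imaginary mode? Of the stretching of the two forming bonds in the imaginary mode, C2-C6 makes up 98%. Along the path C2-C6 changes before C4-C5. Is there an intermediate on the way? The path runs in two stages through a single transition state, with no minimum between them. As for its place between reactant and product, this is an early transition state. Which partner gives electrons on the way to this point? Partner B has given up 0.26 e of charge at the transition state. On the orbital side, the gap from the HOMO of partner A to the LUMO of partner B at B3LYP-D3(BJ)/def2-SVP, 7.9 eV, is larger than the gap from the HOMO of partner B to the LUMO of partner A at B3LYP-D3(BJ)/def2-SVP, 3.9 eV. How high is the climb to the saddle point, and where does the step end? The setting, unless another is named: free energy (low modes after Grimme, 1 atm), ωB97M-V/def2-TZVP//B3LYP-D3(BJ)/def2-SVP, the gas phase, with a barrier measured from the complex of the two partners. For the climb, the calculation gives an 11.7 kcal/mol barrier at ωB97M-V/def2-TZVP//B3LYP-D3(BJ)/def2-SVP in the gas phase, in free energy (low modes after Grimme, 1 atm), above the complex of the two partners. The step closes with a -74.9 kcal/mol reaction energy at ωB97M-V/def2-TZVP//B3LYP-D3(BJ)/def2-SVP in the gas phase, in free energy (low modes after Grimme, 1 atm), between the minima at the two ends of the path.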